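The bonds come first, and I read them off the reaction as drawn: `O=[N+]([O-])c1cccc(-[c:7]2[n:3][n:5][cH:11][n:2][n:1]2)c1.CO[C:8]#[CH:4]>>CO[C:8]1=[CH:4][C@@:7]2(c3cccc([N+](=O)[O-])c3)[N:3]=[N:5][C@@H:11]1[N:2]=[N:1]2`. I have to make two bonds, C7-C4 and C11-C8. I break no bond outright. C7 carries the nitrophenyl group and C11 carries a hydrogen. C8 carries the methoxy group and C4 a hydrogen. Each of C7 and C11 stands between two ring nitrogens. C7-N1 and C7-N3 drop to single bonds. N2-C11 and N5-C11 drop to single bonds as well. N1-N2 and N3-N5 rise to double bonds. C4-C8 goes from a triple bond to a double bond. I now have C7 and C11 linked by three bridges of two atoms each: N1-N2, N3-N5 and C4-C8.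

As drawn, from left to right, this step is a Diels-Alder reaction of an azine with an alkyne.

I settle that name and move on to the energy. How high is the saddle point between these two ends? What do I mean by that height, when one saddle point can carry several numbers? I fix my convention now. The level is ωB97M-V/def2-TZVP//B3LYP-D3(BJ)/def2-SVP in the gas phase, the energies are given in electronic energy and a barrier is counted from the separated molecules, unless something else is named. For this saddle point I take a barrier of 15.6 kcal/mol in electronic energy above the separated molecules at ωB97M-V/def2-TZVP//B3LYP-D3(BJ)/def2-SVP in the gas phase as my starting number.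

Does that number move when the geometries stay and the level changes? I check that next. One set of structures, the saddle point and the minima on both sides as optimised at B3LYP-D3(BJ)/def2-SVP, gives a barrier in electronic energy above the separated molecules in the gas phase of 12.5 kcal/mol at B3LYP-D3(BJ)/def2-SVP, 16.4 kcal/mol at M06-2X/def2-TZVP, 9.4 kcal/mol at PBE0-D3(BJ)/def2-SVP and 15.6 kcal/mol at ωB97M-V/def2-TZVP. I compare against the level that made the geometries. Set against B3LYP-D3(BJ)/def2-SVP, M06-2X/def2-TZVP//B3LYP-D3(BJ)/def2-SVP raises the barrier, counted from the separated molecules, by 3.9 kcal/mol; both barriers are in electronic energy in the gas phase. Set against B3LYP-D3(BJ)/def2-SVP, PBE0-D3(BJ)/def2-SVP//B3LYP-D3(BJ)/def2-SVP lowers the barrier, counted from the separated molecules, by 3.1 kcal/mol; both barriers are in electronic energy in the gas phase.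

Where does the step lead? I note a reaction energy that comes to -40.3 kcal/mol in electronic energy between the minima at the two ends of the path at ωB97M-V/def2-TZVP//B3LYP-D3(BJ)/def2-SVP in the gas phase. I also note a reaction energy that comes to -35.5 kcal/mol in electronic energy between the minima at the two ends of the path at B3LYP-D3(BJ)/def2-SVP in the gas phase.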